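The diene `[CH2:4]=[CH:7][C:2](=[CH2:3])CC` carries an ethyl group on C2, an inner carbon of the diene, with the methylene end C3 beside it. The other inner carbon, C7, bears one hydrogen and is joined to the other methylene end, C4. The dienophile `N#C/[CH:5]=[CH:1]\C#N` has two carbons, C5 and C1, joined by a double bond, and each of them bears one cyano group; as drawn, the two cyano groups stand cis across that double bond. No group sits on C3 or C4, and the only substituents on the carbons that take up new bonds are the cyano groups on C5 and C1.

Two bonds must form: C4 joins C5, and C3 joins C1. These closures give a six-membered ring that runs through C1, C3, C2, C7, C4 and C5. Within that ring C7-C2 rises to a double bond, while C4-C7, C2-C3 and C5-C1 each drop to a single bond. The ethyl group stays on C2, and the cyano groups stay on the neighbouring ring carbons C5 and C1.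

This list of bonds is common to both paths, which start from the same two molecules. The paths go by the names endo and exo: the endo path is `CC[C:2]([CH:7]=[CH2:4])=[CH2:3].N#C/[CH:5]=[CH:1]\C#N>>CC[C:2]1=[CH:7][CH2:4][C@@H:5](C#N)[C@@H:1](C#N)[CH2:3]1`, and the exo path is `CC[C:2]([CH:7]=[CH2:4])=[CH2:3].N#C/[CH:5]=[CH:1]\C#N>>CC[C:2]1=[CH:7][CH2:4][C@H:5](C#N)[C@H:1](C#N)[CH2:3]1`. Their products, `CC[C:2]1=[CH:7][CH2:4][C@@H:5](C#N)[C@@H:1](C#N)[CH2:3]1` and `CC[C:2]1=[CH:7][CH2:4][C@H:5](C#N)[C@H:1](C#N)[CH2:3]1`, are drawn as mirror images, but the hand is arbitrary, since each path gives both enantiomers.

The forecaster reasoned that a thin, linear cyano group would impose almost no penalty on either approach. It reasoned that the ethyl group on C2 would be too remote from the forming bonds to tell the two approaches apart. It judged that overlap between the cyano groups and the diene would be weak. The forecaster expected that the two barriers would come out about the same, with a small gap between them. Unless something else is named, an energy here is an electronic energy at ωB97M-V/def2-TZVP on geometries from B3LYP-D3(BJ)/def2-SVP in the gas phase, and a barrier is counted from the separated molecules. The blind forecast that the two barriers would come out about the same does not hold: the barrier in electronic energy above the separated molecules at ωB97M-V/def2-TZVP//B3LYP-D3(BJ)/def2-SVP in the gas phase on the endo path, 15.7 kcal/mol, is lower than that on the exo path, 16.8 kcal/mol. As to the size of the gap, the blind forecast of 0.5 kcal/mol for the gap between the two barriers in electronic energy above the separated molecules at ωB97M-V/def2-TZVP//B3LYP-D3(BJ)/def2-SVP in the gas phase came out 0.6 kcal/mol too small.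

The geometries of the two transition states come next; in each, the reacting atoms form a ring of six atoms. The questions at each one are how long C4-C5 and C3-C1 stand and how far each has come. Charges are IAO charges and bond orders are Wiberg bond orders in the IAO basis, at B3LYP-D3(BJ)/def2-SVP. On the endo path, C4-C5 at the endo transition state, 2.29 Å, is longer than C3-C1, 2.24 Å, and C3-C1 and C4-C5 are about equally far along at the endo transition state. On the exo path, C3-C1 at the exo transition state, 2.24 Å, is shorter than C4-C5, 2.28 Å, and C3-C1 and C4-C5 are about equally far along at the exo transition state. As for the position along the reaction coordinate, the transition state is early in both paths. Set side by side, the two paths are about the same in the C4-C5 distance, the C3-C1 distance, the charge on C4, the charge on C3, the charge on C5 and the charge on C1, all at the transition state.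

Between the two paths, the endo path is favoured over the exo path, of the paths computed. In numbers, the barrier in electronic energy above the separated molecules at ωB97M-V/def2-TZVP//B3LYP-D3(BJ)/def2-SVP in the gas phase of the endo path lies 1.1 kcal/mol below that of the exo path. The two paths end in the products drawn at the outset, and the reaction energy in electronic energy between the separate, relaxed molecules of the two sides at ωB97M-V/def2-TZVP//B3LYP-D3(BJ)/def2-SVP in the gas phase on the exo path, -50.7 kcal/mol, and that on the endo path, -50.7 kcal/mol, are about the same. The two transition states also carry energies from the geometry optimisation, and the barrier in electronic energy above the separated molecules at B3LYP-D3(BJ)/def2-SVP in the gas phase on the exo path, 10.6 kcal/mol, and that on the endo path, 9.6 kcal/mol, are about the same.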